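`CC(=O)c1ccc(-[c:5]2[n:2][n:7][n:6](C)[n:1]2)cc1`

What has to be known before any energy is mentioned? The structures come first. The five-membered ring holds four nitrogens and one carbon, C5. C5 carries a phenyl ring with an acetyl group in the para position, and N6 carries the methyl group. N1 stands between C5 and N6, while N2 and N7 bear no substituent. The step as drawn is `CC(=O)c1ccc(-[c:5]2[n:2][n:7][n:6](C)[n:1]2)cc1>>CC(=O)c1ccc([C:5]#[N+:1][N-:6]C)cc1.[N:2]#[N:7]`. As drawn, from left to right, this step is a loss of dinitrogen from a 2,5-disubstituted tetrazole to a nitrile imine. Which bonds must go? C5-N2 and N6-N7 break, and N2 and N7 leave as dinitrogen. On the product side, C5-N1 is drawn as a triple bond, with a formal positive charge on N1 and a formal negative charge on N6.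

What might one expect from this alone? The forecaster reasoned that breaking open the ring should cost stabilization. The forecaster thought that the two broken bonds would be replaced only in part at the saddle point. It expected the forming triple bond of dinitrogen to pay energy back on the approach. The forecaster judged that the barrier should stay below that of a pure bond homolysis. The forecaster reasoned that the released dinitrogen would be extremely stable. It thought that the charge-separated nitrile imine would be high in energy and that the ring's stabilization would stay lost. It expected the step to be clearly uphill on balance.

Those are arguments, and a sceptic asks for the height itself. The terms need fixing: energies are given in electronic energy at ωB97M-V/def2-TZVP//B3LYP-D3(BJ)/def2-SVP in the gas phase, unless something else is named, and a barrier is counted from the reactant at its lowest located minimum. The calculation arrives at a 52.2 kcal/mol barrier in electronic energy above the reactant at its lowest located minimum at ωB97M-V/def2-TZVP//B3LYP-D3(BJ)/def2-SVP in the gas phase. As to the height of that wall, the blind forecast of 43.0 kcal/mol for the barrier in electronic energy above the reactant at its lowest located minimum at ωB97M-V/def2-TZVP//B3LYP-D3(BJ)/def2-SVP in the gas phase was 9.2 kcal/mol too low.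

How much does this number depend on the method? With the saddle point and the minima on both sides kept as optimised at B3LYP-D3(BJ)/def2-SVP, the barrier in electronic energy above the reactant at its lowest located minimum in the gas phase comes to 43.9 kcal/mol at B3LYP-D3(BJ)/def2-SVP, 40.2 kcal/mol at B3LYP-D3(BJ)/def2-TZVP, 53.1 kcal/mol at M06-2X/6-31G(d) and 52.2 kcal/mol at ωB97M-V/def2-TZVP. One comparison stays within a single functional: in electronic energy in the gas phase, the change from B3LYP-D3(BJ)/def2-SVP to B3LYP-D3(BJ)/def2-TZVP//B3LYP-D3(BJ)/def2-SVP lowers the barrier, counted from the reactant at its lowest located minimum, by 3.7 kcal/mol. Another swaps both functional and basis set: in electronic energy in the gas phase, the change from B3LYP-D3(BJ)/def2-SVP to M06-2X/6-31G(d)//B3LYP-D3(BJ)/def2-SVP raises the barrier, counted from the reactant at its lowest located minimum, by 9.2 kcal/mol.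

Where does the step lead, and at what cost? The path ends at a 28.2 kcal/mol reaction energy in electronic energy between the minima at the two ends of the path at ωB97M-V/def2-TZVP//B3LYP-D3(BJ)/def2-SVP in the gas phase. A second figure is a 24.9 kcal/mol reaction energy in electronic energy between the minima at the two ends of the path at B3LYP-D3(BJ)/def2-SVP in the gas phase. A third is a 30.1 kcal/mol reaction energy in electronic energy between the separate, relaxed molecules of the two sides at ωB97M-V/def2-TZVP//B3LYP-D3(BJ)/def2-SVP in the gas phase. The blind forecast of 22.0 kcal/mol for the reaction energy in electronic energy between the separate, relaxed molecules of the two sides at ωB97M-V/def2-TZVP//B3LYP-D3(BJ)/def2-SVP in the gas phase was 8.1 kcal/mol too low.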